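Hydroxymethyl member: `C[C:8](CO)=[CH2:5].N#Cc1cccc([C:7](=[O:1])[O:6][OH:10])c1>>C[C@@:8]1(CO)[CH2:5][O:10]1.N#Cc1cccc([C:7]([OH:1])=[O:6])c1`. Methyl member: `C[C:8](C)=[CH2:5].N#Cc1cccc([C:7](=[O:1])[O:6][OH:10])c1>>C[C:8]1(C)[CH2:5][O:10]1.N#Cc1cccc([C:7]([OH:1])=[O:6])c1`. Taken from left to right as drawn, the one reaction is an epoxidation of an alkene by a peracid (the Prilezhaev reaction) and so is the other.

Same in both: the left-hand side holds the peracid, a benzene ring with a cyano group meta to the peracid carbon C7, and the right-hand side holds the matching carboxylic acid. In the peracid, C7 carries O1 as a carbonyl oxygen and O6 as the start of the chain O6, O10, H10. The other left-hand partner is an alkene, its double bond joining the methylene end C5 to C8, and C8 carries a methyl group in both members. The other right-hand partner is an epoxide. That epoxide is a three-membered ring of two carbons and one oxygen.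

New on the right-hand side: C5-O10, C8-O10 and H10-O1. Gone from the left-hand side: O10-O6 and O10-H10. C5-C8 drops to a single bond. O6-C7 rises to a double bond. C7-O1 drops to a single bond.

The one changed group is the second substituent on C8: a hydroxymethyl group in the hydroxymethyl member, a methyl group in the methyl member. On the left-hand side it sits on the alkene carbon C8, on the right-hand side on the ring carbon C8, so on both sides it stands directly on an atom whose bonds change. In the hydroxymethyl member, the group's carbon is bonded to C8 and carries the hydroxyl oxygen, two bonds from C8.

The four reaction energies are electronic energies, computed at B3LYP-D3(BJ)/def2-SVP; a difference of 1.0 kcal/mol or less is too close to call; above that, the lower reaction energy is the more negative or less positive one; both reaction energies are defined alike: the difference between the separate, relaxed molecules of the two sides, with the left-hand side subtracted; the four numbers rest on the structures optimised in the gas phase. For the reaction energy in the gas phase the calculation returns -53.8 kcal/mol for the hydroxymethyl member and -50.8 kcal/mol for the methyl member; the two differ by 3.0 kcal/mol, with the hydroxymethyl member the lower. Taken in a conductor-like polarizable continuum model of acetonitrile, the reaction energy is -55.1 kcal/mol in the hydroxymethyl member's case and -53.8 kcal/mol in the methyl member's; the hydroxymethyl member's reaction energy is the lower of the two, by 1.3 kcal/mol. The difference, the methyl member's reaction energy less the hydroxymethyl member's, is itself a reaction energy: that of a formal exchange, the methyl member's reaction run forwards and the hydroxymethyl member's run backwards. The shifts from the gas phase to the conductor-like model of acetonitrile are -1.3 kcal/mol (the hydroxymethyl member) and -3.0 kcal/mol (the methyl member); with its sign, the difference is +3.0 kcal/mol before and +1.3 kcal/mol after the change, 1.7 kcal/mol apart. From 412 reactions of this class 570 pairs were formed and counted: a pair's difference changes by a median of 0.3 kcal/mol, against 2.7 kcal/mol for a reaction energy alone, both as sizes; in eight pairs out of ten the change is 0.8 kcal/mol or less; of 314 pairs with a lower member in the gas phase, that member is still the lower in the conductor-like model of acetonitrile in 288, the other one in none, and the call is too close in 26; this pair is part of that count. For a pair of the class that was not counted, the difference in the gas phase is kept as the estimate in the conductor-like model of acetonitrile, with 0.8 kcal/mol either way covering eight cases out of ten; of the 314 ranked pairs the ranking survives in 288; one reaction energy alone shifts by 2.7 kcal/mol in the median, at least double the 0.3 kcal/mol of a difference; the 0.8 kcal/mol reflects how the differences scatter, not how accurate the continuum model is. This pair's own difference changes by 1.7 kcal/mol between the two settings, outside the rule's 0.8 kcal/mol; in the gas phase as in the conductor-like model of acetonitrile, the lower reaction energy belongs to the hydroxymethyl member.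

How often such an estimate holds was counted on some computed cases of the class; for further cases it may hold less often.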